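I start with what is drawn. The reactant is `[H]/N=[C:7](\[O:9]O)[NH:6][CH:8]=C`. C7 sits in the middle. It carries an imine nitrogen by a double bond, the amine nitrogen N6 with its hydrogen, and O9. O9 is the inner oxygen of a hydroperoxy group. N6 is bonded to C8, and C8 is the inner carbon of a vinyl group. The products are `C=[CH:8][O:9]O` and `N=[C:7]=[NH:6]`.

I list the bonds. C8-O9 forms. N6-C8 breaks. C7-O9 breaks. The atoms C7, N6, C8 and O9 make a ring of four atoms at the transition state. The hydroperoxy group moves from C7 to C8, and the vinyl group goes with it.

What would one expect from the structures alone? The forecaster reasoned that the ring of four atoms should give poor overlap, so it expected the barrier to exceed that of an ordinary pericyclic step. The forecaster argued that the nitrogen lone pairs at C7 would help O9 to leave. It reasoned that O9 would then swing onto C8 and that the enamine-type bond N6-C8 would give way only at the end. The forecaster pictured a path in two stages, with a loosening at C7 that would be followed by a coupled transfer. The forecaster thought that the transition state would be central.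

Now I walk the path. I need conventions before any number. On energies: barriers are counted from the minimum at the reactant end of the path; unless something else is named they are given in electronic energy, in the gas phase, at B3LYP-D3(BJ)/def2-SVP. On the bonds: the bond orders are of Wiberg's kind, in the IAO basis and the charges are IAO charges.

I look at a point in the opening part of the stretch and ask where O9 stands between its two carbons. There, at 26% of the stretch of the path in which the bonds change the electronic energy at B3LYP-D3(BJ)/def2-SVP in the gas phase is 29.7 kcal/mol above the minimum at the reactant end of the path, with C8-O9 at 2.19 Å (bond order 0.08), N6-C8 at 1.43 Å (0.99), C7-O9 at 1.55 Å (0.80).

Next I want the top of the path. I watch the same three bonds there. The calculation finds that at 70% of that stretch the energy is 76.7 kcal/mol, with C8-O9 at 1.56 Å (bond order 0.72), N6-C8 at 1.60 Å (0.72), C7-O9 at 2.11 Å (0.19).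

How high is that? From the path I get a 76.7 kcal/mol barrier in electronic energy above the minimum at the reactant end of the path at B3LYP-D3(BJ)/def2-SVP in the gas phase. A single point on the same geometry yields a 77.2 kcal/mol barrier in electronic energy above the minimum at the reactant end of the path at ωB97M-V/def2-TZVP//B3LYP-D3(BJ)/def2-SVP in the gas phase. On the height, the blind forecast of 42.0 kcal/mol for the barrier in electronic energy above the minimum at the reactant end of the path at B3LYP-D3(BJ)/def2-SVP in the gas phase lies 34.7 kcal/mol under the calculated value.

Where does the top lie? The blind forecast that the transition state would be central does not hold: judged by how far the bond changes have come, the transition state is late.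

Do the bonds change one by one? Of the two breaking bonds I can say this much: along the path C7-O9 changes before N6-C8. For the new bond against the enamine bond, the blind forecast that C8-O9 would change before N6-C8 along the path has the numbers leaning for it: they put C8-O9 ahead, though not by enough on every measure for a firm call.

One question is left, the shape of the path. The forecast that the path would run in two stages does not hold: the path has a single stage.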